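`COC(=O)C[N+:1](=[CH2:5])[O-:8].FC(F)C[C:6]#[CH:4]>>COC(=O)C[N:1]1[CH2:5][C:6](CC(F)F)=[CH:4][O:8]1`

`CC[N+:1](=[CH2:5])[O-:8].FC(F)C[C:6]#[CH:4]>>CC[N:1]1[CH2:5][C:6](CC(F)F)=[CH:4][O:8]1`

Each of the two reactions drawn here, read from left to right, is a 1,3-dipolar cycloaddition of a nitrone to an alkyne.

The single change between the two structures lies on N1: the (methoxycarbonyl)methyl member carries a (methoxycarbonyl)methyl group there, an ester joined to the nitrogen through a methylene, and the ethyl member carries an ethyl group. Everything else in the drawings is the same. Each nitrone has a methylene end, C5, double-bonded to the positively charged N1, which also bears the negatively charged oxygen O8. The partner in both reactions is one terminal alkyne: C4 carries hydrogen, and C6 carries a difluoroethyl group. Two bonds form in each reaction, C5-C6 and O8-C4, and no bond breaks as drawn. C5-N1 drops to a single bond, and the triple bond C6-C4 stands as a double bond in the product. The varied group sits on an atom that takes part in neither new bond, yet N1 is directly attached to both C5 and O8, the nitrone atoms that gain one. Each product is a neutral five-membered ring running N1, C5, C6, C4, O8, with the difluoroethyl group on C6.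

One set of geometries, from B3LYP-D3(BJ)/def2-SVP, serves both kinds of energy, and the harmonic frequencies come from there too; both members' barriers are counted from the separated molecules; every barrier below is computed at B3LYP-D3(BJ)/def2-SVP in the gas phase; gaps of 1.0 kcal/mol or less are left uncalled; 298.15 K and 1 atm, ideal gas, are the conditions of the free energies; the free energy, unlike the electronic energy, counts that two separate molecules give up free motion to reach one saddle point. The (methoxycarbonyl)methyl member comes to a barrier of 3.6 kcal/mol in electronic energy, the ethyl member to one of 6.9 kcal/mol: the (methoxycarbonyl)methyl member has the lower barrier, by 3.3 kcal/mol. In free energy, the (methoxycarbonyl)methyl member has a barrier of 19.1 kcal/mol and the ethyl member one of 20.9 kcal/mol; the gap is 1.8 kcal/mol, and the lower barrier is the (methoxycarbonyl)methyl member's. The barriers move by +15.5 kcal/mol for the (methoxycarbonyl)methyl member and by +14.0 kcal/mol for the ethyl member between electronic energy and free energy; the ethyl member's barrier less the (methoxycarbonyl)methyl member's makes a gap of +3.3 kcal/mol before the change and of +1.8 kcal/mol after, a move of 1.5 kcal/mol. With 332 pairs of 337 reactions of this class counted, 13.5 kcal/mol is the median size of a barrier's move and 0.4 kcal/mol that of a gap's; eight of ten gaps move by 0.9 kcal/mol or less; among the 222 pairs with a called gap in electronic energy the order is the same in free energy for 196, the other way round for none and too close to call for 26; this pair is one of those counted. For a further pair of this class, the estimate of the gap in free energy is the gap in electronic energy, to within 0.9 kcal/mol in eight cases of ten; the barriers themselves move at least twice as far: 13.5 kcal/mol in the median against 0.4 kcal/mol; these numbers leave aside how near the harmonic treatment comes to the truth. With 1.5 kcal/mol, the move of this pair's gap lies beyond the allowance of 0.9 kcal/mol; and the order stands: the lower barrier is the (methoxycarbonyl)methyl member's in electronic energy and in free energy.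

How often such an estimate holds was counted on some computed cases of the class; for further cases it may hold less often.

Outside that comparison, on the same geometries, the more reliable ωB97M-V/def2-TZVP gives electronic barriers of 10.9 kcal/mol for the (methoxycarbonyl)methyl member and 12.6 kcal/mol for the ethyl member. In free energy, by the same corrections as above, they become 26.4 kcal/mol for the (methoxycarbonyl)methyl member and 26.6 kcal/mol for the ethyl member, so there the two barriers are too close to rank.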